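Start with what sits on the reacting atoms in `O=[C:3]=[C:5](C1CCCC1)/[CH:7]=[CH:9]\[CH:1]=[CH2:8]>>O=[C:3]1[CH2:8][CH:1]=[CH:9][CH:7]=[C:5]1C1CCCC1`. C3 bears the oxygen and no hydrogen, C5 next to it bears a cyclopentyl ring, and C8 at the other end of the chain is a methylene end with two hydrogens. The step drawn here, read from left to right, is a six-electron ring closure of a dienylketene to a cyclohexa-2,4-dienone. The left-hand molecule, `[CH2:8]=[CH:1]/[CH:9]=[CH:7]\[C:5](=[C:3]=O)C1CCCC1`, is an open chain: a ketene, with C3 double-bonded to oxygen and to C5, and a diene running on from C5 through C7, C9 and C1 to C8. The double bonds of that diene are C7-C9 and C1-C8. The right-hand molecule, `O=[C:3]1[CH2:8][CH:1]=[CH:9][CH:7]=[C:5]1C1CCCC1`, is a ketone in a six-membered carbon ring. One new bond appears: C3-C8 forms and closes the ring, joining the ketene carbon to the methylene end. No pair of bonded atoms comes apart. C3-C5 drops to a single bond. C5-C7 rises to a double bond, and the cyclopentyl ring now sits on a ring alkene carbon next to the carbonyl. C7-C9 drops to a single bond. C9-C1 rises to a double bond. C1-C8 drops to a single bond, and C8 becomes a ring methylene between the carbonyl carbon and C1. One set of geometries, optimised at B3LYP-D3(BJ)/def2-SVP, serves both levels; reaction energies are differences between the reactant and the product, each at its lowest located minimum; the comparison is of electronic energies in the gas phase. This step's reaction energy is -29.5 kcal/mol at B3LYP-D3(BJ)/def2-SVP and -25.9 kcal/mol at B3LYP-D3(BJ)/def2-TZVP; the shift is +3.6 kcal/mol. In this class, with 127 steps counted, the same change of level shifts the reaction energy by +3.3 kcal/mol in the median, by +2.5 kcal/mol to +4.2 kcal/mol in eight of ten; among those counted, this step lies inside that span. With a further step of this class in hand, the class's rule gives its reaction energy at B3LYP-D3(BJ)/def2-TZVP as the one at B3LYP-D3(BJ)/def2-SVP plus 3.3 kcal/mol, usually to within 0.9 kcal/mol, as far as that span reaches from the median; such a margin covers the move from one level to the other and says nothing of the error left at the second. This step by the rule: -29.5 kcal/mol plus 3.3 kcal/mol comes to -26.2 kcal/mol; at B3LYP-D3(BJ)/def2-TZVP the calculation gives -25.9 kcal/mol; 0.3 kcal/mol apart, inside the margin.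

How often such an estimate holds was counted on some computed cases of the class; for further cases it may hold less often.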